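`[CH2:9]=[CH:1][CH:7]=[CH2:3].C[N:4]=[O:5]>>C[N:4]1[CH2:9][CH:1]=[CH:7][CH2:3][O:5]1`

`C1CC1/[CH:3]=[CH:7]/[CH:1]=[CH2:9].C[N:4]=[O:5]>>C[N:4]1[CH2:9][CH:1]=[CH:7][C@@H:3](C2CC2)[O:5]1`

As drawn, from left to right, either reaction is a hetero-Diels-Alder reaction of a diene with a heterodienophile.

The hydrogen member and the cyclopropyl member share their heterodienophile, nitrosomethane, in which a methyl group sits on N4 and N4 carries a double bond to O5. They also share a chain of four carbons in the order C9, C1, C7, C3, drawn with double bonds at C9-C1 and C7-C3. In each reaction two bonds form: C9-N4 forms between one end of the diene and nitrogen, and C3-O5 forms between the other end and oxygen. No bond breaks. C9-C1 drops to a single bond, C7-C3 drops to a single bond, N4-O5 drops to a single bond, and C1-C7 rises to a double bond. The one group that differs sits on C3: the hydrogen member has a hydrogen there, which makes its diene butadiene itself, and the cyclopropyl member has a cyclopropyl group in that place. C3 gains a bond in the reaction, so the group stands directly on a reacting atom. Each product is a six-membered ring of N4, C9, C1, C7, C3 and O5, with the methyl group on N4. In the cyclopropyl member's product, C3 is a stereocentre bearing the cyclopropyl group, a hydrogen, O5 and C7.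

Both levels use one set of geometries, optimised at B3LYP-D3(BJ)/def2-SVP; the zero of both barriers is the separated molecules; electronic energy and the gas phase apply to every barrier here; at 1.0 kcal/mol or less a gap counts as too close to call. The hydrogen member's barrier stands at 11.6 kcal/mol and the cyclopropyl member's at 9.5 kcal/mol at B3LYP-D3(BJ)/def2-SVP; the gap is 2.1 kcal/mol, and the lower barrier is the cyclopropyl member's. At ωB97M-V/def2-TZVP, the hydrogen member has a barrier of 21.9 kcal/mol and the cyclopropyl member one of 19.9 kcal/mol; the gap is 2.0 kcal/mol, and the lower barrier is the cyclopropyl member's. The barriers move by +10.3 kcal/mol for the hydrogen member and by +10.4 kcal/mol for the cyclopropyl member between B3LYP-D3(BJ)/def2-SVP and ωB97M-V/def2-TZVP; the cyclopropyl member's barrier less the hydrogen member's makes a gap of -2.1 kcal/mol before the change and of -2.0 kcal/mol after, a move of 0.1 kcal/mol. Among 509 counted pairs that 516 reactions of the class form, a gap moves by 0.5 kcal/mol in the median where a barrier moves by 5.1 kcal/mol (sizes alone), and by 0.9 kcal/mol or less in eight pairs of ten; where the gap is called at B3LYP-D3(BJ)/def2-SVP, in 357 pairs, the order holds at ωB97M-V/def2-TZVP in 331, turns in 1 and is too close to call in 25; the count takes in this pair too. For a further pair of this class, the gap at B3LYP-D3(BJ)/def2-SVP stands for the gap at ωB97M-V/def2-TZVP, give or take 0.9 kcal/mol in eight cases of ten; against a gap's 0.5 kcal/mol, a barrier's own median move is 5.1 kcal/mol: twice as much or more; the 0.9 kcal/mol comes from the spread of the gaps' moves and says nothing of the error of either level. The gap of this pair moves by 0.1 kcal/mol, which lies within the 0.9 kcal/mol that covers eight cases of ten; the pair's order holds: the cyclopropyl member has the lower barrier at B3LYP-D3(BJ)/def2-SVP and at ωB97M-V/def2-TZVP.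

How often such an estimate holds was counted on some computed cases of the class; for further cases it may hold less often.

The members are compared by their exo transition states, and the endo ones are left out.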